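`N#CC[N:2]=[N+:9]=[N-:8].C[C:4]#[C:7]Cc1ccccc1`

Start with what the drawing gives. On the left stands an azide, a chain of three nitrogens. N2 carries a methylene group with a cyano group on it, N9 sits in the middle of the chain, and N8 stands at the open end. Beside it stands an alkyne with a substituent on each carbon of the triple bond. C4 carries a methyl group, and C7 carries a benzyl group, a methylene with a phenyl ring on it. The whole reaction as drawn is `N#CC[N:2]=[N+:9]=[N-:8].C[C:4]#[C:7]Cc1ccccc1>>C[c:4]1[n:8][n:9][n:2](CC#N)[c:7]1Cc1ccccc1`.

The step drawn here, read from left to right, is a 1,3-dipolar cycloaddition of an azide to an alkyne.

Now read across the arrow. Two bonds form: N2-C7 and N8-C4. The product has a five-membered ring of three nitrogens in a row and two carbons. The methyl group stays on C4, which is now bonded to N8. The benzyl group stays on C7, which is now bonded to N2. N2 keeps its methylene group, and the cyano group and the phenyl ring appear unchanged on the right of the arrow. C4 and C7 stay bonded to each other, and so do N8 and N9. That is all the drawing can tell us, and the remaining answers have to come from the calculation.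

Two conventions apply to the numbers from here on. For the bonds, by bond order is meant the Wiberg bond order in the IAO basis. For the energies, here the level is B3LYP-D3(BJ)/def2-SVP in the gas phase, energies are told in electronic energy and a barrier is measured from the complex of the two partners, save where something else is named.

The atoms to watch are N2 with C7 and N8 with C4. Once 1% of the stretch of the path in which the bonds change lies behind, the electronic energy at B3LYP-D3(BJ)/def2-SVP in the gas phase has come to 14.6 kcal/mol above the complex of the two partners; N2-C7 measures 2.53 Å (bond order 0.06), N8-C4 measures 2.49 Å (0.07).

Where does the transition state lie? The transition state lies at 29% of the stretch of the path in which the bonds change.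

How high does the energy stand at that spot? The calculation gives a barrier that comes to 21.5 kcal/mol in electronic energy above the complex of the two partners at B3LYP-D3(BJ)/def2-SVP in the gas phase. Set beside it stands a barrier that comes to 26.0 kcal/mol in electronic energy above the complex of the two partners at ωB97M-V/def2-TZVP//B3LYP-D3(BJ)/def2-SVP in the gas phase.

How far have the two forming bonds come at the transition state? Early or late is judged here by the bond orders: on average the two forming bonds have come 22% of their way at the transition state (early under 40%, late over 60%), which makes it early; the place on the way, in per cent of the stretch, is a second measure. The path runs in one stage.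

Now look again at N2 with C7 and at N8 with C4, the two pairs that become bonds of the new ring. Once 73% of the stretch of the path in which the bonds change lies behind, the electronic energy at B3LYP-D3(BJ)/def2-SVP in the gas phase has come to 12.5 kcal/mol below the complex of the two partners; N2-C7 measures 1.83 Å (bond order 0.81), N8-C4 measures 1.50 Å (1.05).

The path goes on beyond the point at 73% of that stretch: the energy there is still 51.1 kcal/mol above the minimum at the product end of the path. The step as drawn carries a -63.6 kcal/mol reaction energy in electronic energy between the minima at the two ends of the path at B3LYP-D3(BJ)/def2-SVP in the gas phase.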